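`C[c:11]1[n:7][n:5][cH:8][n:2][n:3]1.FC(F)(F)C(F)(F)[CH:6]=[CH2:10]>>C[C@@:11]12[N:7]=[N:5][C@@H:8]([N:2]=[N:3]1)[CH2:10][C@H:6]2C(F)(F)C(F)(F)F`

`C[c:11]1[n:7][n:5][cH:8][n:2][n:3]1.[CH2:6]=[CH2:10]>>C[C@@:11]12[N:7]=[N:5][C@@H:8]([N:2]=[N:3]1)[CH2:10][CH2:6]2`

The two reactions drawn here belong to one class: read from left to right, each is a Diels-Alder reaction of an azine with an alkene or allene.

The single change between the two structures is the group on C6: the pentafluoroethyl member carries a pentafluoroethyl group on that carbon, where the hydrogen member carries a hydrogen. C6 is one of the two alkene carbons, and it gains a bond in the reaction, so the group sits directly on a reacting atom. C10, the other alkene carbon, is a methylene end in both members. The alkene of the hydrogen member is ethene.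

Both members share one azine, a six-membered ring of four nitrogen atoms and two carbon atoms, with a methyl group on one of the carbons. The methyl-bearing carbon is C11 and the other ring carbon, which carries a hydrogen, is C8. These two carbons stand opposite each other, linked on one side through N7 and N5 and on the other through N3 and N2.

In both reactions two bonds form, C11-C6 and C8-C10, and the drawing shows no bond breaking outright. C6-C10 drops to a single bond. In the ring, N3-N2 and N7-N5 rise to double bonds, while C11-N3, C11-N7, N2-C8 and N5-C8 drop to single bonds. Each product is a bicyclic adduct with C11 and C8 as bridgeheads, joined by three two-atom bridges: N7-N5, N3-N2 and C6-C10. The methyl group stays on C11, and the pentafluoroethyl group stays on C6 in the product of the pentafluoroethyl member.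

No lower barrier is named where the two lie within 1.0 kcal/mol; a barrier means, for both members, the height above the separated molecules; each structure is optimised at B3LYP-D3(BJ)/def2-SVP, and the harmonic frequencies are computed on it at the same level; the level B3LYP-D3(BJ)/def2-SVP and the gas phase apply to every barrier here; a free energy here means 298.15 K and an ideal gas at 1 atm for every molecule; two freely moving molecules have become one body at the saddle point, which trades translation and rotation for vibration, and the free energy counts this trade where the electronic energy does not.

In electronic energy the calculation gives 11.8 kcal/mol for the pentafluoroethyl member and 8.6 kcal/mol for the hydrogen member; the gap is 3.2 kcal/mol, and the lower barrier is the hydrogen member's.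

The pentafluoroethyl member's barrier stands at 28.8 kcal/mol and the hydrogen member's at 24.1 kcal/mol in free energy: the hydrogen member has the lower barrier, by 4.7 kcal/mol.

The barriers move by +17.0 kcal/mol for the pentafluoroethyl member and by +15.5 kcal/mol for the hydrogen member between electronic energy and free energy; taken as the hydrogen member's barrier less the pentafluoroethyl member's, the gap is -3.2 kcal/mol in electronic energy and -4.7 kcal/mol in free energy, a move of 1.5 kcal/mol.

With 319 pairs of 277 reactions of this class counted, a single barrier moves by a median of 15.9 kcal/mol, the gap of a pair by a median of 0.6 kcal/mol, signs left aside; eight of ten gaps stay within 1.1 kcal/mol; taken over the 193 pairs whose gap is called in electronic energy: the same order in free energy in 157, the other order in none, too close to call in 36; the class's count takes in this pair too.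

As for a further pair of this class, the estimate of the gap in free energy is the gap in electronic energy, to within 1.1 kcal/mol in eight cases of ten; the barriers themselves move at least twice as far: 15.9 kcal/mol in the median against 0.6 kcal/mol; these numbers leave aside how near the harmonic treatment comes to the truth.

This pair's gap moves by 1.5 kcal/mol, beyond the allowance of 1.1 kcal/mol; and the order stands: the lower barrier is the hydrogen member's in electronic energy and in free energy.

How often such an estimate holds was counted on some computed cases of the class; for further cases it may hold less often.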